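Bonds to make and break in `C=[CH:6][O:4][CH:9]=[CH2:5]>>C=[CH:6][CH2:5][CH:9]=[O:4]`: C6-C5 forms, C6-O4 breaks. A carbon-carbon bond forms, a carbon-oxygen bond breaks, a carbon-oxygen single bond becomes a double bond and a carbon-carbon double bond becomes a single bond: this step and the other members of its class, steps that start from one molecule, taken from a public data set and computed anew, share this pattern of bonds. The sorting looks at the changing bonds and at which of them share an atom, at nothing beyond in the molecule; the members hold up to 10 non-hydrogen atoms. Start with the reactant, divinyl ether. O4 is its one heteroatom and carries two vinyl groups, one through C6 and one through C9, and it is the sole link between the two halves of the molecule. C6 bears one hydrogen and a double bond to an unlabelled methylene end. C9 also bears one hydrogen, and its double bond goes to C5, the other methylene end, with two hydrogens on it. Note for later: C6 and C5 are joined through O4 and C9, three bonds apart as drawn, and at the saddle point C6, O4, C9 and C5 make up a ring of four atoms. Of the remaining changes, C9-O4 rises to a double bond and C9-C5 drops to a single bond. New in the product, an aldehyde: C5 is a methylene carbon bonded to both C6 and C9, C9 is an aldehyde carbon, and O4 is a terminal carbonyl oxygen bonded to C9 alone. Both barriers are electronic energies in the gas phase, counted from the minimum at the reactant end of the path, on geometries from B3LYP-D3(BJ)/def2-SVP. At B3LYP-D3(BJ)/def2-SVP this step's barrier is 76.5 kcal/mol, at ωB97M-V/def2-TZVP 76.9 kcal/mol: a move by +0.4 kcal/mol. Its class, 82 steps computed alike, has a median of +1.4 kcal/mol for that change, with eight of ten from -0.2 kcal/mol to +2.8 kcal/mol: this step lies inside that span. A median move of +1.4 kcal/mol is less than the scatter around it: the allowance counts for more than the median; what carries over to a next step computed alike is the barrier at B3LYP-D3(BJ)/def2-SVP plus the class's median, with an allowance of 1.6 kcal/mol, as an estimate of the barrier at ωB97M-V/def2-TZVP: in the class itself that held for eight of ten or more of the steps. Taken as it is, this step's barrier at B3LYP-D3(BJ)/def2-SVP misses the one at ωB97M-V/def2-TZVP by 0.4 kcal/mol; with the median added it reads 77.9 kcal/mol and misses by 1.0 kcal/mol: within the allowance; here the barrier at B3LYP-D3(BJ)/def2-SVP taken as it is lies nearer than the sum. The 82 steps counted include this step.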